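A methyl ester group and a meta-chlorophenyl group sit on neighbouring ring carbons of a five-membered ring with one ring oxygen and two adjacent ring carbonyl groups. The step as drawn is `COC(=O)[C:5]1=[C:1](c2cccc(Cl)c2)[O:2][C:6](=[O:8])[C:4]1=[O:9]>>COC(=O)[C:5]([C:1](c1cccc(Cl)c1)=[O:2])=[C:4]=[O:9].[C-:6]#[O+:8]`. C5 bears the ester group and C1 bears the aryl group, while C1 is also bonded to the ring oxygen O2. C6 carries O8 and lies between O2 and C4, and C4 carries O9. The step drawn here, read from left to right, is a loss of carbon monoxide from a furan-2,3-dione to an alpha-oxoketene. The bonds O2-C6 and C6-C4 break, and C6 leaves with O8 as carbon monoxide.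

From these structures the forecaster reasoned that the two adjacent carbonyl groups would leave the C4-C6 bond weak and polarized. The forecaster expected the aryl and ester groups to stabilize the developing alpha-oxoketene. The forecaster reasoned that the strong bonding of the departing carbon monoxide would make the step accessible. Loss of the closed ring and gain of the strong triple bond were expected to roughly cancel in the overall energy. The forecaster concluded that the products should still lie above the reactant in electronic energy, because the alpha-oxoketene would be reactive and less stabilized than the closed ring.

The level is ωB97M-V/def2-TZVP//B3LYP-D3(BJ)/def2-SVP in the gas phase and the energies are given in electronic energy, unless something else is named; a barrier is counted from the reactant at its lowest located minimum. For the climb to the saddle point, the calculation gives a 27.4 kcal/mol barrier in electronic energy above the reactant at its lowest located minimum at ωB97M-V/def2-TZVP//B3LYP-D3(BJ)/def2-SVP in the gas phase. The blind forecast of 31.0 kcal/mol for the barrier in electronic energy above the reactant at its lowest located minimum at ωB97M-V/def2-TZVP//B3LYP-D3(BJ)/def2-SVP in the gas phase was 3.6 kcal/mol too high.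

The first correction yields a 24.4 kcal/mol barrier in electronic energy with zero-point energy above the reactant at its lowest located minimum at ωB97M-V/def2-TZVP//B3LYP-D3(BJ)/def2-SVP in the gas phase. The enthalpy of activation is the enthalpy difference between the saddle point and the reactant, with zero-point and thermal terms included. Here the saddle point stands at a 25.2 kcal/mol barrier in enthalpy above the reactant at its lowest located minimum at ωB97M-V/def2-TZVP//B3LYP-D3(BJ)/def2-SVP in the gas phase. The free energy brings a 23.2 kcal/mol barrier in free energy (harmonic, 1 M) above the reactant at its lowest located minimum at ωB97M-V/def2-TZVP//B3LYP-D3(BJ)/def2-SVP in the gas phase, and the treatment of the low modes brings a 23.6 kcal/mol barrier in free energy (low modes after Grimme, 1 M) above the reactant at its lowest located minimum at ωB97M-V/def2-TZVP//B3LYP-D3(BJ)/def2-SVP in the gas phase.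

The choice of functional and basis set is the next question. Keeping the structures of the saddle point and of the minima on both sides as B3LYP-D3(BJ)/def2-SVP gave them, the barrier in electronic energy above the reactant at its lowest located minimum in the gas phase is 30.5 kcal/mol at B3LYP-D3(BJ)/def2-SVP, 29.5 kcal/mol at B3LYP/6-31G(d), 28.6 kcal/mol at B3LYP-D3(BJ)/6-31G(d), 30.2 kcal/mol at ωB97X-D/def2-TZVP and 27.4 kcal/mol at ωB97M-V/def2-TZVP.

Continuum solvent comes last. For acetonitrile, going from the gas phase to the SMD (solvation model based on density) continuum model of acetonitrile at B3LYP-D3(BJ)/def2-SVP, in electronic energy, raises the barrier, counted from the reactant at its lowest located minimum, by 2.7 kcal/mol. For toluene, going from the gas phase to the SMD (solvation model based on density) continuum model of toluene at B3LYP-D3(BJ)/def2-SVP, in electronic energy, raises the barrier, counted from the reactant at its lowest located minimum, by 2.0 kcal/mol.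

The step leads to the alpha-oxoketene and carbon monoxide. The path closes on a 9.0 kcal/mol reaction energy in electronic energy between the minima at the two ends of the path at ωB97M-V/def2-TZVP//B3LYP-D3(BJ)/def2-SVP in the gas phase. The separate molecules show an 11.3 kcal/mol reaction energy in electronic energy between the separate, relaxed molecules of the two sides at ωB97M-V/def2-TZVP//B3LYP-D3(BJ)/def2-SVP in the gas phase. The blind forecast of 6.0 kcal/mol for the reaction energy in electronic energy between the separate, relaxed molecules of the two sides at ωB97M-V/def2-TZVP//B3LYP-D3(BJ)/def2-SVP in the gas phase was 5.3 kcal/mol too low.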